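Question: for the step `N#Cc1ccc([N:6]=[N+:5]=[N-:4])cc1.C[C:9]#[C:8]Br>>C[c:9]1[n:6](-c2ccc(C#N)cc2)[n:5][n:4][c:8]1Br`, how far does the barrier differ from level to level when the optimised structures are kept?

Answer: two bonds have to be made, N6-C9 and N4-C8, and no bond is drawn as breaking. In the azide `N#Cc1ccc([N:6]=[N+:5]=[N-:4])cc1`, N6 carries the benzene ring with the cyano group, N5 stands in the middle of the chain, and N4 is the terminal nitrogen. In the alkyne `C[C:9]#[C:8]Br`, C9 carries the methyl group and C8 carries the bromine. The new bonds therefore join the aryl-bearing nitrogen to the methyl-bearing carbon and the terminal nitrogen to the bromine-bearing carbon. The product `C[c:9]1[c:8](Br)[n:4][n:5][n:6]1-c1ccc(C#N)cc1` holds a five-membered ring of three nitrogens and two carbons, and the former triple bond C9-C8 is now a bond of that ring.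

The step drawn here, read from left to right, is a 1,3-dipolar cycloaddition of an azide to an alkyne.

The saddle point and the minima on both sides were optimised at B3LYP-D3(BJ)/def2-SVP. The levels ωB97M-V/def2-TZVP and ωB97X-D/def2-TZVP are single points on those structures. Two things are open. What does each change of level do to the barrier? And how high is the barrier at each level?

What follows is electronic energy at B3LYP-D3(BJ)/def2-SVP in the gas phase, with each barrier counted from the separated molecules, wherever nothing else is named.

The shifts come first. In electronic energy in the gas phase, the change from B3LYP-D3(BJ)/def2-SVP to ωB97M-V/def2-TZVP//B3LYP-D3(BJ)/def2-SVP raises the barrier, counted from the separated molecules, by 5.6 kcal/mol. Turning to the second single-point level, in electronic energy in the gas phase, the change from B3LYP-D3(BJ)/def2-SVP to ωB97X-D/def2-TZVP//B3LYP-D3(BJ)/def2-SVP raises the barrier, counted from the separated molecules, by 7.9 kcal/mol.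

Now for the barriers themselves: keeping the structures of the saddle point and of the minima on both sides as B3LYP-D3(BJ)/def2-SVP gave them, the barrier in electronic energy above the separated molecules in the gas phase is 16.0 kcal/mol at B3LYP-D3(BJ)/def2-SVP, 21.6 kcal/mol at ωB97M-V/def2-TZVP and 23.9 kcal/mol at ωB97X-D/def2-TZVP.

One further question concerns the two ends of the step: how much energy separates the reactants from the triazole ring product? The level of the optimisation assigns the step a reaction energy of -71.1 kcal/mol in electronic energy between the separate, relaxed molecules of the two sides at B3LYP-D3(BJ)/def2-SVP in the gas phase. The first single-point level brings a reaction energy of -72.9 kcal/mol in electronic energy between the separate, relaxed molecules of the two sides at ωB97M-V/def2-TZVP//B3LYP-D3(BJ)/def2-SVP in the gas phase. The second single-point level brings a reaction energy of -70.9 kcal/mol in electronic energy between the separate, relaxed molecules of the two sides at ωB97X-D/def2-TZVP//B3LYP-D3(BJ)/def2-SVP in the gas phase.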